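Student: What do people mean by "the barrier" of a step, when one saddle point seems to come with several different numbers?

Tutor: Let us take a concrete case and begin with the drawing: `C[C@@H:6]1[C:2](Cl)=[CH:5][CH2:1][S:9]1(=O)=O>>C/[CH:6]=[C:2](/Cl)[CH:5]=[CH2:1].O=[S:9]=O`. The reactant is a ring of five atoms, and one of those atoms is a sulfur carrying two oxygens. S9 is bonded to two carbons. C6 bears a methyl group and a hydrogen, and C1 is a methylene end. C2, next to C6, bears the chlorine, and C5 is its partner in the ring double bond. On the right of the arrow stand an open chain with two double bonds and a free sulfur dioxide.

Comparing the two sides, C6-S9 breaks and C1-S9 breaks. C6-C2 rises to a double bond, C5-C1 rises to a double bond, and C2-C5 drops to a single bond. The step drawn here, read from left to right, is a cheletropic loss of sulfur dioxide from a 3-sulfolene to a diene.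

That leaves three questions for your barrier. How high is the saddle point? From which point is the height counted? And what becomes of the number when the method for the energy changes?

Let us fix a convention for the height. What follows is electronic energy at ωB97M-V/def2-TZVP on geometries from B3LYP-D3(BJ)/def2-SVP in the gas phase wherever nothing else is named, with each barrier counted from the reactant at its lowest located minimum. With that convention, the calculation finds a 38.3 kcal/mol barrier in electronic energy above the reactant at its lowest located minimum at ωB97M-V/def2-TZVP//B3LYP-D3(BJ)/def2-SVP in the gas phase.

Now the starting point of the count. One molecule stands on the left of the arrow, so no complex of two partners enters here. The path itself, though, runs down from the saddle point into a minimum at its reactant end, and that minimum is a starting point of its own. Counted from there, the computed path has a 38.3 kcal/mol barrier in electronic energy above the minimum at the reactant end of the path at ωB97M-V/def2-TZVP//B3LYP-D3(BJ)/def2-SVP in the gas phase.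

Next comes the level of theory, with the structures left as they are. In the calculation, on the geometries optimised at B3LYP-D3(BJ)/def2-SVP, the saddle point's and those of the minima on both sides, the barrier in electronic energy above the reactant at its lowest located minimum in the gas phase comes to 23.5 kcal/mol at B3LYP-D3(BJ)/def2-SVP, 32.6 kcal/mol at M06-2X/6-311+G(d,p), 31.4 kcal/mol at PBE0-D3(BJ)/def2-SVP and 38.3 kcal/mol at ωB97M-V/def2-TZVP.

Taking the levels one pair at a time, in electronic energy in the gas phase, the change from B3LYP-D3(BJ)/def2-SVP to M06-2X/6-311+G(d,p)//B3LYP-D3(BJ)/def2-SVP raises the barrier, counted from the reactant at its lowest located minimum, by 9.1 kcal/mol. For the other pair, in electronic energy in the gas phase, the change from B3LYP-D3(BJ)/def2-SVP to PBE0-D3(BJ)/def2-SVP//B3LYP-D3(BJ)/def2-SVP raises the barrier, counted from the reactant at its lowest located minimum, by 7.8 kcal/mol.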